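`COC[C:6]1=[CH:8][CH2:3][S:2](=O)(=O)[C@@H:9]1c1ccccc1`

A phenyl group sits on C9 and a methoxymethyl group sits on its ring neighbour C6 in the reactant of the step `COC[C:6]1=[CH:8][CH2:3][S:2](=O)(=O)[C@@H:9]1c1ccccc1>>COC/[C:6]([CH:8]=[CH2:3])=[CH:9]\c1ccccc1.O=[S:2]=O`. The step drawn here, read from left to right, is a cheletropic loss of sulfur dioxide from a 3-sulfolene to a diene. The reactant is a five-membered cyclic sulfone with one carbon-carbon double bond in its ring. On the product side stand two separate molecules: the open-chain diene `COC/[C:6]([CH:8]=[CH2:3])=[CH:9]\c1ccccc1` and sulfur dioxide `O=[S:2]=O`. In the reactant, S2 is bonded to two ring carbons, C3 and C9, and carries two doubly bonded oxygens. C3 is a methylene carbon, C8 bears one hydrogen, and C9 bears one hydrogen beside its phenyl group; C6 bears no hydrogen. The C3-S2 bond and the C9-S2 bond break, and S2 keeps both of its oxygens in the sulfur dioxide molecule. C3-C8 rises to a double bond, C6-C9 rises to a double bond, and C8-C6 drops to a single bond. The carbon chain of the diene runs through C3, C8, C6 and C9, with C3 as a methylene end, the methoxymethyl group on the inner carbon C6, and the phenyl group on the terminal carbon C9. C9 is a stereocentre in the reactant and a doubly bonded carbon in the diene, where the drawing places the phenyl group on the same side of C6-C9 as the methoxymethyl group. Electronic energies in the gas phase are used throughout; by reaction energy is meant the difference between the separate, relaxed molecules of the two sides; one set of geometries, optimised at B3LYP-D3(BJ)/def2-SVP, serves both levels. The reaction energy of this step is 9.8 kcal/mol at B3LYP-D3(BJ)/def2-SVP, 19.0 kcal/mol at ωB97M-V/def2-TZVP: a shift of +9.2 kcal/mol. Among the 493 steps counted for this class, the median shift is +8.8 kcal/mol and eight of ten fall between +7.6 kcal/mol and +10.1 kcal/mol; this step is among those counted and lies inside that span. As to a further step of the class, its reaction energy at B3LYP-D3(BJ)/def2-SVP plus 8.8 kcal/mol stands for the one at ωB97M-V/def2-TZVP, with a margin of 1.3 kcal/mol, as far as that span reaches from the median; that margin is on the change of level alone. This step by the rule: 9.8 kcal/mol plus 8.8 kcal/mol comes to 18.6 kcal/mol, against 19.0 kcal/mol at ωB97M-V/def2-TZVP, a gap of 0.4 kcal/mol, inside the margin.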